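`C[C@H:3]1[CH:2]=[C:7]([N+](=O)[O-])[O:9]1`

Methyl sits on C3, which is a stereocentre as drawn; C2 carries one hydrogen; the nitro group sits on C7. O9 bridges C3 and C7, and the ring holds four atoms: C3, C2, C7 and O9.

The step as drawn: `C[C@H:3]1[CH:2]=[C:7]([N+](=O)[O-])[O:9]1>>C/[CH:3]=[CH:2]/[C:7]([N+](=O)[O-])=[O:9]`.

The step drawn here, read from left to right, is a four-electron ring opening of a 2H-oxete.

Reading the two sides against each other: O9-C3 breaks. O9-C7 rises to a double bond, C2-C3 rises to a double bond, and C7-C2 drops to a single bond. The methyl and nitro groups stay on their carbons, the chain on the right is open, and the stereocentre on the left has no counterpart on the right.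

The saddle point and the minima on both sides were optimised at B3LYP-D3(BJ)/def2-SVP, and each further level here is a single point on those structures. How high does this one saddle point stand above the ring compound? How far does that number differ from level to level? What does each level make of the energy gap between the two sides?

Convention for these notes: unless something else is named, an energy here is an electronic energy at B3LYP-D3(BJ)/def2-SVP in the gas phase, and a barrier is counted from the reactant at its lowest located minimum.

Shifts first, then the barriers themselves, level by level in the same order. For the first of the single points, set against B3LYP-D3(BJ)/def2-SVP, M06-2X/6-31G(d)//B3LYP-D3(BJ)/def2-SVP raises the barrier, counted from the reactant at its lowest located minimum, by 6.9 kcal/mol, both in electronic energy in the gas phase. For the second single point, set against B3LYP-D3(BJ)/def2-SVP, ωB97X-D/def2-SVP//B3LYP-D3(BJ)/def2-SVP raises the barrier, counted from the reactant at its lowest located minimum, by 4.2 kcal/mol, both in electronic energy in the gas phase.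

As for the height of the saddle point, with the saddle point and the minima on both sides kept as optimised at B3LYP-D3(BJ)/def2-SVP, the barrier in electronic energy above the reactant at its lowest located minimum in the gas phase comes to 19.9 kcal/mol at B3LYP-D3(BJ)/def2-SVP, 26.9 kcal/mol at M06-2X/6-31G(d) and 24.2 kcal/mol at ωB97X-D/def2-SVP.

Now the two sides of the step, ring compound against open chain. The opening comes with a reaction energy of -34.7 kcal/mol in electronic energy between the separate, relaxed molecules of the two sides at B3LYP-D3(BJ)/def2-SVP in the gas phase. The first single point gives a reaction energy of -29.7 kcal/mol in electronic energy between the separate, relaxed molecules of the two sides at M06-2X/6-31G(d)//B3LYP-D3(BJ)/def2-SVP in the gas phase. The second single point gives a reaction energy of -31.1 kcal/mol in electronic energy between the separate, relaxed molecules of the two sides at ωB97X-D/def2-SVP//B3LYP-D3(BJ)/def2-SVP in the gas phase.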